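Both paths start from one structure, `N#CC[CH2:3][C:1][Cl:5]`. Read along its chain, it holds a cyano group, a methylene group, then C3 and, at the end, C1. C3 carries two hydrogens, one of them named H3. C1 is bonded to C3 and to chlorine, and it carries no hydrogen.

What do the paths share beyond this start? On each of them H3 moves from C3 to its neighbour C1. H3-C1 forms, H3-C3 breaks, and C3-C1 rises to a double bond, all in the same step. C3 has four neighbours in the reactant and three in the product. C1 has two neighbours in the reactant and three in the product. The cyano group and the methylene group next to it stand in none of the changing bonds.

Where, then, is the fork? The bonds that form and break carry the same labels on both paths, and each path goes by the name of its alkene. Around the new double bond, C1 holds chlorine and the former H3, while C3 holds its remaining hydrogen and the methylene group. One path is drawn `N#CC[CH2:3][C:1][Cl:5]>>N#CC/[CH:3]=[CH:1]/[Cl:5]` and gives the E-alkene, `N#CC/C=C/Cl`, with chlorine and the methylene group on opposite sides of the double bond. The other is drawn `N#CC[CH2:3][C:1]Cl>>N#CC/[CH:3]=[CH:1]\Cl` and gives the Z-alkene, `N#CC/C=C\Cl`, with these two groups on one side.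

That leaves several questions open. Where on each path does the transition state stand? How has the moving hydrogen fared there? How high is each barrier? Do the two transition states differ at all, and if so, on which atom?

The transition states come first, and bond orders are Wiberg bond orders in the IAO basis and charges are IAO charges, at B3LYP-D3(BJ)/def2-SVP. Where does each saddle point stand between its reactant and its product? In the calculation, the transition state is central in both paths. And what of the moving hydrogen and its two bonds? Set side by side, the two paths are about the same in the share of its change in bond order that H3-C1 has made, the share of its change in bond order that H3-C3 has made and the charge on H3, all at the transition state.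

How high is each barrier, then? Energies enter the account here: unless something else is named, an energy here is an electronic energy at ωB97M-V/def2-TZVP on geometries from B3LYP-D3(BJ)/def2-SVP in the gas phase, and a barrier is counted from the reactant at its lowest located minimum. The computed barriers come out as follows: the barrier in electronic energy above the reactant at its lowest located minimum at ωB97M-V/def2-TZVP//B3LYP-D3(BJ)/def2-SVP in the gas phase on the Z-alkene path, 10.4 kcal/mol, and that on the E-alkene path, 11.3 kcal/mol, are about the same. Set against each other, the barrier in electronic energy above the reactant at its lowest located minimum at ωB97M-V/def2-TZVP//B3LYP-D3(BJ)/def2-SVP in the gas phase of the E-alkene path and that of the Z-alkene path lie 0.9 kcal/mol apart, which counts as about the same. Does either path stand apart on this count? The Z-alkene path and the E-alkene path lie too close to name a winner.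

What about the two ends of each path? The reactant is shared, and the products are the two alkenes drawn above, each with its double bond between C3 and C1. For the step as a whole, the reaction energy in electronic energy between the separate, relaxed molecules of the two sides at ωB97M-V/def2-TZVP//B3LYP-D3(BJ)/def2-SVP in the gas phase on the Z-alkene path, -58.1 kcal/mol, and that on the E-alkene path, -58.0 kcal/mol, are about the same.

On which atoms do the saddle points part? The two carbons that exchange H3 are the places to look. At C3, the charge on C3 at the E-alkene transition state, -0.10 e, is more positive than that at the Z-alkene transition state, -0.13 e. C1 for its part carries -0.27 e on C1 at the E-alkene transition state, against -0.25 e on C1 at the Z-alkene transition state.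

One question remains. What do the barriers look like at the method that supplied the geometries? The barrier in electronic energy above the reactant at its lowest located minimum at B3LYP-D3(BJ)/def2-SVP in the gas phase on the E-alkene path, 12.6 kcal/mol, is higher than that on the Z-alkene path, 10.5 kcal/mol.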